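Two bonds have to be made in `CO/[CH:5]=[CH:8]/CCC/[CH:2]=[CH:9]/[C:7](Cl)=[CH2:6]>>CO[C@H:5]1[CH2:6][C:7](Cl)=[CH:9][C@@H:2]2CCC[C@@H:8]21`: C6-C5 and C2-C8. No bond breaks outright. In the same step C9-C2 drops to a single bond, C6-C7 drops to a single bond, C5-C8 drops to a single bond, and C7-C9 rises to a double bond.

The structures show where each of these atoms stands. In the reactant, C9-C2 and C6-C7 are two double bonds joined through the single bond C7-C9, and C5-C8 is a third double bond elsewhere in the chain. C5 carries the methoxy group through its oxygen, and C7 carries the chlorine. C6 is a methylene end. C5, C8, C2 and C9 each hold one hydrogen. C8 and C2 are tied to each other by a chain of three methylene groups. In the product, C5 is bonded to C6 and to C8, and C7 keeps the chlorine on its double bond to C9. The product has a six-membered ring fused to a five-membered ring, and the chain of three methylene groups lies in the five-membered ring.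

The step drawn here, read from left to right, is an intramolecular Diels-Alder reaction.

Where on the path does the transition state lie, how high does it stand, and how far apart in energy are the two ends of the path? Each of these is taken in its turn.

What follows is electronic energy at B3LYP-D3(BJ)/def2-SVP in the gas phase, with each barrier counted from the minimum at the reactant end of the path, wherever nothing else is named. Bond orders are Wiberg bond orders in the IAO basis.

Now to the atoms of the two new bonds. At what distances do C6-C5 and C2-C8 stand on the way up from the reactant end? At 26% of the stretch of the path in which the bonds change, the electronic energy at B3LYP-D3(BJ)/def2-SVP in the gas phase is 20.3 kcal/mol above the minimum at the reactant end of the path, with C6-C5 at 2.50 Å (bond order 0.15), C2-C8 at 2.37 Å (0.18).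

Where does the transition state lie? 44% of the stretch of the path in which the bonds change lies before the transition state. The ring fusion at this saddle point is cis.

Is that transition state early or late? Early or late is judged here by the bond orders: on average the two forming bonds have come 37% of their way at the transition state (early under 40%, late over 60%), which makes it early; the place on the way, in per cent of the stretch, is a second measure. Along the path the bonds change in one stage.

How high does the transition state stand? The climb comes out as a barrier of 24.0 kcal/mol above the minimum at the reactant end of the path, in electronic energy at B3LYP-D3(BJ)/def2-SVP in the gas phase. Beside it stands a barrier of 28.8 kcal/mol above the minimum at the reactant end of the path, in electronic energy at ωB97M-V/def2-TZVP//B3LYP-D3(BJ)/def2-SVP in the gas phase.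

How do C6-C5 and C2-C8 stand on the other side of the transition state? At 97% of the stretch of the path in which the bonds change, the electronic energy at B3LYP-D3(BJ)/def2-SVP in the gas phase is 16.6 kcal/mol below the minimum at the reactant end of the path, with C6-C5 at 1.72 Å (bond order 0.90), C2-C8 at 1.67 Å (0.93).

At 97% of that stretch the path is not yet at its end: the energy there lies 19.0 kcal/mol above the minimum at the product end of the path. The step as a whole has a reaction energy of -35.6 kcal/mol between the minima at the two ends of the path, in electronic energy at B3LYP-D3(BJ)/def2-SVP in the gas phase.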